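`N#Cc1ccc([C:6](=[O:1])[SiH3:8])cc1>>N#Cc1ccc([C:6][O:1][SiH3:8])cc1`

`c1coc([C:6](=[O:1])[SiH3:8])n1>>c1coc([C:6][O:1][SiH3:8])n1`

As drawn, from left to right, either reaction is a 1,2-shift of silicon from carbon to oxygen in an acylsilane.

Both reactions share the same reacting core. In each starting molecule C6 is a carbonyl carbon, double-bonded to O1 and single-bonded to Si8, and Si8 carries three hydrogens. C6 has one other bond, to a ring carbon, and that bond stays in place from reactant to product. The bond changes are the same in both reactions: Si8-O1 forms, Si8-C6 breaks, and C6-O1 drops to a single bond.

The one group that is changed is the group on C6, so it sits directly on an atom that loses a bond. In the 4-cyanophenyl member it is a benzene ring with a cyano group on the ring carbon opposite the point of attachment. In the oxazol-2-yl member it is an oxazole ring, joined through the carbon that lies between the ring oxygen and the ring nitrogen. That ring has five atoms: three carbons, one oxygen and one nitrogen.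

Each product is a siloxycarbene. C6 carries two bonds, one to the ring and one to O1, and O1 bridges C6 and Si8.

A gap is called only where it is larger than 1.0 kcal/mol; for either member a barrier is the height above the reactant at its lowest located minimum; the energies at both levels rest on the geometries optimised at B3LYP-D3(BJ)/def2-SVP; the numbers compared are electronic energies in the gas phase.

The barriers at B3LYP/def2-SVP are 34.4 kcal/mol for the 4-cyanophenyl member and 38.4 kcal/mol for the oxazol-2-yl member; the 4-cyanophenyl member's is the lower by 4.0 kcal/mol.

At B3LYP-D3(BJ)/def2-SVP, the 4-cyanophenyl member has a barrier of 35.8 kcal/mol and the oxazol-2-yl member one of 39.4 kcal/mol; the gap is 3.6 kcal/mol, and the lower barrier is the 4-cyanophenyl member's.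

From B3LYP/def2-SVP to B3LYP-D3(BJ)/def2-SVP the 4-cyanophenyl member's barrier moves by +1.4 kcal/mol and the oxazol-2-yl member's by +1.0 kcal/mol; the oxazol-2-yl member's barrier less the 4-cyanophenyl member's makes a gap of +4.0 kcal/mol before the change and of +3.6 kcal/mol after, a move of 0.4 kcal/mol.

Across 98 counted pairs of 80 reactions in this class, by size, the median move is 1.6 kcal/mol for a barrier and 0.3 kcal/mol for a gap, and eight gaps of ten move by 0.5 kcal/mol or less; of the 61 pairs whose gap is called at B3LYP/def2-SVP, the order is kept at B3LYP-D3(BJ)/def2-SVP by 56, turned round by none and too close to call for 5; the count holds this pair too.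

Where a further pair of the class comes in, carry the gap over from B3LYP/def2-SVP to B3LYP-D3(BJ)/def2-SVP unchanged and allow 0.5 kcal/mol, which covers eight cases of ten; a single barrier is another matter: its median move, 1.6 kcal/mol, is at least twice the gap's, 0.3 kcal/mol; how true either level is lies outside these numbers.

This pair's own move of the gap, 0.4 kcal/mol, lies within the 0.5 kcal/mol of eight in ten; and the order stands: the lower barrier is the 4-cyanophenyl member's at B3LYP/def2-SVP and at B3LYP-D3(BJ)/def2-SVP.

How often such an estimate holds was counted on some computed cases of the class; for further cases it may hold less often.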